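`COc1ccccc1C[S@@H+:4][Si-:1](C)C>>COc1ccccc1C[S:4][SiH:1](C)C`

`COc1ccc(C[S@H+:4][Si-:1](C)C)cc1>>COc1ccc(C[S:4][SiH:1](C)C)cc1`

As drawn, from left to right, either reaction is a shift of a hydrogen from sulfur to silicon in the Lewis adduct of a silylene with a single thiol molecule, the second half of the insertion into the S-H bond, computed in the gas phase.

What stays the same in the 2-methoxyphenyl member and the 4-methoxyphenyl member is the working end of the molecule. Each starting material has a sulfur, S4, with three bonds: one to a methylene carbon, one to hydrogen H4 and one to silicon Si1. Si1 carries two methyl groups, and as drawn S4 holds a positive formal charge and Si1 a negative one. The methylene carbon ties S4 to a benzene ring. In both reactions Si1-H4 forms and S4-H4 breaks. The one thing that differs is the place of the methoxy group on the ring. In the 2-methoxyphenyl member it stands on the ring carbon right beside the one that holds the methylene; in the 4-methoxyphenyl member it stands on the ring carbon straight across from that one. In both members it is out on the ring: it sits on no atom that gains or loses a bond, and on no neighbour of one. Each product is a neutral molecule: S4 has two bonds, to the methylene carbon and to Si1, and Si1 has four, to S4, the former H4 and the two methyl groups.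

At 1.0 kcal/mol or less a gap counts as too close to call; all barriers here are electronic energies in the gas phase; either member's barrier starts from the reactant at its lowest located minimum; both levels use one set of geometries, optimised at B3LYP-D3(BJ)/def2-SVP.

At B3LYP-D3(BJ)/def2-SVP one finds a barrier of 11.0 kcal/mol for the 2-methoxyphenyl member and of 12.5 kcal/mol for the 4-methoxyphenyl member: the two lie 1.5 kcal/mol apart, and the 2-methoxyphenyl member has the lower barrier.

The 2-methoxyphenyl member's barrier stands at 11.8 kcal/mol and the 4-methoxyphenyl member's at 12.6 kcal/mol at B3LYP-D3(BJ)/def2-TZVP; the gap, 0.8 kcal/mol, is too close to call.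

Between B3LYP-D3(BJ)/def2-SVP and B3LYP-D3(BJ)/def2-TZVP the two barriers move by +0.8 kcal/mol (the 2-methoxyphenyl member) and +0.1 kcal/mol (the 4-methoxyphenyl member); the gap, the 4-methoxyphenyl member's barrier less the 2-methoxyphenyl member's, goes from +1.5 kcal/mol to +0.8 kcal/mol: a move of 0.7 kcal/mol.

With 123 pairs of 117 reactions of this class counted, the same change of level moves a barrier by 1.3 kcal/mol in the median and a pair's gap by 0.2 kcal/mol, sizes without sign; eight of ten gaps move by 0.4 kcal/mol or less; 50 of the pairs have a gap that is called at B3LYP-D3(BJ)/def2-SVP: at B3LYP-D3(BJ)/def2-TZVP the order is kept in 41 of these, turned round in none and too close to call in 9; this pair is one of those counted.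

When a further pair of the class is taken up, the gap at B3LYP-D3(BJ)/def2-TZVP is usually found within 0.4 kcal/mol of the gap at B3LYP-D3(BJ)/def2-SVP; a barrier by itself moves by 1.3 kcal/mol in the median, at least twice as far as a gap (0.2 kcal/mol); what is counted is what the change of level does to a pair's gap, not the error of either level.

This pair's own move of the gap, 0.7 kcal/mol, lies beyond the 0.4 kcal/mol that covers eight cases of ten; the pair's order, called at B3LYP-D3(BJ)/def2-SVP, comes too close to call at B3LYP-D3(BJ)/def2-TZVP.

How often such an estimate holds was counted on some computed cases of the class; for further cases it may hold less often.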